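The bonds in question belong to this step: `[Au+:1]<-1(<-[P:4](c2ccccc2)(c2ccccc2)c2ccccc2)<-[C:3](#[C:2]1c1c(c(ccc1)/C=C/C(=O)/C=C/c1ccc(cc1)N(C)C)[NH2:5])C>>[Au:1](<-[P:4](c1ccccc1)(c1ccccc1)c1ccccc1)[C:2]1c2cccc(/C=C/C(=O)/C=C/c3ccc(N(C)C)cc3)c2[NH2+:5][C:3]=1C`. As drawn, C3-N5 forms, and Au1-C3 breaks. What happens here is the attack of an ortho heteroatom on an aryl alkyne bound to gold. The ligands on Au1 at the start include triphenylphosphine, and the other ligand is the alkyne C2-C3, held side-on through both carbons. Behind the energies and geometries stands OrbMol v2, which is a neural network potential. The whole is a cation with one charge, computed without a counterion. C3 carries a methyl group and C2 carries an aryl ring. On that ring, the carbon next to the one on C2 bears the amino group N5, and the carbon after it bears a dienone chain ending in a dimethylaminophenyl ring. The end of the step holds a new ring of N5, C3, C2 and the pair of aryl carbons between C2 and N5, the nitrogen ring of an indole, with N5 as a ring ammonium carrying both its hydrogens, and Au1 on C2 and P4.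

The drawing leaves the timing open. How far apart are C3 and N5 at the top of the barrier, and how far has Au1 left C3 by then? C3-N5 is 2.33 Å at the top of the barrier and 1.52 Å in the final form. At the top of the barrier Au1-C3 measures 2.70 Å; it is 2.29 Å in the starting form and 3.05 Å in the final form. Where does Au1 sit on C2 along the way? In the starting form Au1-C2 is 2.32 Å, at the top of the barrier 2.11 Å, in the final form 2.07 Å. What happens to the carbon-carbon link C2-C3? C2-C3 is 1.22 Å in the starting form, 1.25 Å at the top of the barrier and 1.33 Å in the final form. Does the angle at C2 open as the side-on hold ends? The angle Au1-C2-C3 passes from 73° in the starting form to 104° at the top of the barrier and to 126° in the final form. How does Au1-P4 respond? Au1-P4 reads 2.30 Å at the top of the barrier, against 2.29 Å in the starting form and 2.32 Å in the final form.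

The energies complete the answer. OrbMol v2 imitates ωB97M-V/def2-TZVPD; a small network trained at that level on similar steps corrected the electronic energies. The electronic energies hold no zero-point energy. Energies are gas-phase electronic energy, measured from the starting form. The step passes over a 17.5 kcal/mol barrier. One starting conformer underlies the barrier. The step ends 5.2 kcal/mol below its start, and it leaves a barrier that comes to 22.7 kcal/mol for the way back.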